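`O=C1C=CC(=O)[CH:9]=[C:2]1Br.FC(F)(F)[C:10](=[O:5])[O:7][OH:1]`

Student: How high is the barrier when a peracid hands an oxygen atom to the brominated double bond of a quinone, and what does the transition state look like?

Tutor: Let us begin where the forecaster began, with nothing but the drawn structures. The forecaster pictured an oxygen transfer in which O1 would go to both C2 and C9 while H1 would move over to O5. The forecaster reasoned that the two ketone groups and the bromine should leave the double bond poor in electrons. It reasoned that the trifluoromethyl group should make the oxidant as electrophilic as such a reagent can be. The forecaster judged that the deactivation of the alkene would outweigh that help, so the barrier was expected to lie above that of a simple alkene. The forecaster argued that a poor nucleophile should push the transition state late, with the proton expected to be already on its way to O5. The forecaster thought that the lone pairs of the bromine could help C2 bear positive charge, so the attack was expected to be lopsided, with O1 closer to C9 than to C2.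

Now the names, read from the structures: partner A is `O=C1C=CC(=O)[C:2](Br)=[CH:9]1`, which bears C2 and C9, and partner B is `[O:5]=[C:10]([O:7][OH:1])C(F)(F)F`, which bears O1, O5, O7, H1 and C10. As drawn, C2-O1 and C9-O1 form and close the three-membered ring of the product `O=C1C=CC(=O)[C@:2]2(Br)[O:1][C@H:9]12`. H1-O5 forms as well, while O1-H1 and O1-O7 break, and the acid `O=C(O)C(F)(F)F` leaves.

Start with the geometry of the saddle point, at the carbon that carries hydrogen. The optimised structure has a C9-O1 distance of 1.90 Å at the transition state. On that distance, the forecast of 2.02 Å for C9-O1 was 0.12 Å too long, which counts as a hit. For the two carbon-oxygen contacts side by side, C9-O1 at the transition state, 1.90 Å, is shorter than C2-O1, 2.22 Å. Next comes the proton, for which the calculation finds an H1-O5 distance of 1.64 Å at the transition state. The forecast of 1.45 Å for H1-O5 was 0.19 Å too short. The hydrogen still sits by its old oxygen: O1-H1 at the transition state, 1.02 Å, is shorter than H1-O5, 1.64 Å. The peroxide link shows an O1-O7 distance of 1.86 Å at the transition state.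

How far has each bond come? A word on the bookkeeping is needed: the charges are IAO charges and the bond orders are of Wiberg's kind, in the IAO basis, at B3LYP-D3(BJ)/def2-SVP. By that measure O1-O7 has made 51% of its change in bond order at the transition state, and C9-O1 has made 46% of its change in bond order. At the brominated carbon, C2-O1 has made 23% of its change in bond order. For the proton transfer, H1-O5 has made 13% of its change in bond order, and O1-H1 has made 12% of its change in bond order. Over the whole set, on average the several forming and breaking bonds stand at 29% of their change in bond order. As to where the saddle point stands on the path, the blind forecast that the transition state would be late does not hold: the transition state is early. Charge moves as well: partner A has given up 0.32 e of charge at the transition state.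

What does it cost to get there? The convention for the energies must be fixed: barriers are counted from the complex of the two partners; unless something else is named they are given in free energy (harmonic, 1 M), in the gas phase, at ωB97M-V/def2-TZVP//B3LYP-D3(BJ)/def2-SVP. Splitting the electronic climb into its parts, the 2.8 kcal/mol of electronic energy to distort partner A, the 28.9 kcal/mol of electronic energy to distort partner B and the electronic interaction energy of -18.2 kcal/mol between them add up to the barrier of 13.5 kcal/mol in electronic energy above the separated molecules at B3LYP-D3(BJ)/def2-SVP in the gas phase. The far end of the path is reached with a -46.9 kcal/mol reaction energy in free energy (harmonic, 1 M) between the minima at the two ends of the path at ωB97M-V/def2-TZVP//B3LYP-D3(BJ)/def2-SVP in the gas phase. Your opening question is answered by a barrier in free energy (harmonic, 1 M) above the complex of the two partners at ωB97M-V/def2-TZVP//B3LYP-D3(BJ)/def2-SVP in the gas phase that comes to 32.2 kcal/mol. Against that value, the blind forecast of 30.0 kcal/mol for the barrier in free energy (harmonic, 1 M) above the complex of the two partners at ωB97M-V/def2-TZVP//B3LYP-D3(BJ)/def2-SVP in the gas phase was 2.2 kcal/mol too low.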